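The step to be read is `COC(=O)OC(C)(C)[C:2]#[CH:6].C1CO[BH:9]O1>>COC(=O)OC(C)(C)[C:2](=[CH2:6])[B:9]1OCCO1`. On the alkyne, C2 is bonded to a carbon that holds two methyl groups and the oxygen of a carbonate group, while C6 carries a single hydrogen. On the partner, B9 stands in a five-membered ring, bonded to the two ring oxygens and to H9. The two ends of the triple bond therefore carry very different groups. In the product `[CH2:6]=[C:2]([B:9]1OCCO1)C(C)(C)OC(=O)OC`, B9 stands on C2, the carbon with the substituted chain, and the former H9 stands on C6, now a methylene end. Two bonds form, C2-B9 and C6-H9, and one breaks, B9-H9. The triple bond between C2 and C6 is drawn as a double bond on the right-hand side.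

As drawn, from left to right, this step is a hydroboration of an alkyne by a free monomeric borane, boron and hydrogen adding to one side over four centres.

The saddle point and the minima on both sides were optimised at B3LYP-D3(BJ)/def2-SVP, and each other level here is a single point on those geometries. How high is the barrier at the geometry's own level? What do the two other levels give for this same saddle point? By how much does each differ from the starting figure?

Unless something else is named, barriers are counted from the separated molecules and given in electronic energy, in the gas phase, at B3LYP-D3(BJ)/def2-SVP. The starting figure for this step is a 25.3 kcal/mol barrier at B3LYP-D3(BJ)/def2-SVP in the gas phase, in electronic energy, above the separated molecules. The first single-point level gives a 29.2 kcal/mol barrier at M06-2X/6-311+G(d,p)//B3LYP-D3(BJ)/def2-SVP in the gas phase, in electronic energy, above the separated molecules. The second gives a 29.6 kcal/mol barrier at ωB97M-V/def2-TZVP//B3LYP-D3(BJ)/def2-SVP in the gas phase, in electronic energy, above the separated molecules.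

Now the step as a whole, from the two drawn reactants to the product. The optimised minima yield a -55.2 kcal/mol reaction energy at B3LYP-D3(BJ)/def2-SVP in the gas phase, in electronic energy, between the separate, relaxed molecules of the two sides. The first single-point level gives a -50.0 kcal/mol reaction energy at M06-2X/6-311+G(d,p)//B3LYP-D3(BJ)/def2-SVP in the gas phase, in electronic energy, between the separate, relaxed molecules of the two sides. The second gives a -51.1 kcal/mol reaction energy at ωB97M-V/def2-TZVP//B3LYP-D3(BJ)/def2-SVP in the gas phase, in electronic energy, between the separate, relaxed molecules of the two sides.

What remains is the size of each difference at the saddle point, taken in the same order of levels. For the first single-point level, in electronic energy in the gas phase, the change from B3LYP-D3(BJ)/def2-SVP to M06-2X/6-311+G(d,p)//B3LYP-D3(BJ)/def2-SVP raises the barrier, counted from the separated molecules, by 3.9 kcal/mol. For the second, in electronic energy in the gas phase, the change from B3LYP-D3(BJ)/def2-SVP to ωB97M-V/def2-TZVP//B3LYP-D3(BJ)/def2-SVP raises the barrier, counted from the separated molecules, by 4.3 kcal/mol.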